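`COC(=O)C[N:8]=[N+:4]=[N-:7].C[C:5]([N+](=O)[O-])=[CH2:3]`

How high is the barrier of this step at each level of theory applied to it?

The ring of five reacting atoms at the saddle point, N8, N4, N7, C5 and C3, comes from this reaction: `COC(=O)C[N:8]=[N+:4]=[N-:7].C[C:5]([N+](=O)[O-])=[CH2:3]>>COC(=O)C[N:8]1[N:4]=[N:7][C@@:5](C)([N+](=O)[O-])[CH2:3]1`. The step drawn here, read from left to right, is a 1,3-dipolar cycloaddition of an azide to an alkene. N8 carries the methylene that leads to the ester group, and N7 is the terminal nitrogen of the azide. C3 is the methylene end of the alkene, and C5 carries the methyl group and the nitro group. Reading the drawing, N8 must bond to C3 and N7 to C5, so two bonds form: N8-C3 and N7-C5. C3-C5 drops to a single bond, and so does N8-N4. The product holds a five-membered ring, with the methyl and nitro groups on C5.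

The saddle point and the minima on both sides were optimised at B3LYP-D3(BJ)/def2-SVP in gas phase, and every other level is a single point on those geometries. What does each of these levels do to the barrier, and what barrier does each one give? Energies are given in electronic energy at B3LYP-D3(BJ)/def2-SVP in the gas phase and a barrier is counted from the separated molecules, unless something else is named.

Begin with the two levels that share one functional and differ in basis set: going from B3LYP-D3(BJ)/def2-SVP to M06-2X/6-31G(d)//B3LYP-D3(BJ)/def2-SVP, in electronic energy in the gas phase, raises the barrier, counted from the separated molecules, by 3.4 kcal/mol, and going from B3LYP-D3(BJ)/def2-SVP to M06-2X/6-311+G(d,p)//B3LYP-D3(BJ)/def2-SVP, in electronic energy in the gas phase, raises the barrier, counted from the separated molecules, by 4.7 kcal/mol. Now the next two levels: going from B3LYP-D3(BJ)/def2-SVP to ωB97X-D/def2-SVP//B3LYP-D3(BJ)/def2-SVP, in electronic energy in the gas phase, raises the barrier, counted from the separated molecules, by 4.4 kcal/mol, and going from B3LYP-D3(BJ)/def2-SVP to ωB97M-V/def2-TZVP//B3LYP-D3(BJ)/def2-SVP, in electronic energy in the gas phase, raises the barrier, counted from the separated molecules, by 6.8 kcal/mol. One level remains: going from B3LYP-D3(BJ)/def2-SVP to PBE0-D3(BJ)/def2-TZVP//B3LYP-D3(BJ)/def2-SVP, in electronic energy in the gas phase, raises the barrier, counted from the separated molecules, by 4.8 kcal/mol.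

How high, then, is the barrier itself? The calculation finds a 7.9 kcal/mol barrier at B3LYP-D3(BJ)/def2-SVP in the gas phase, in electronic energy, above the separated molecules at the start of the series. In the same order, the two levels with the shared functional show an 11.3 kcal/mol barrier at M06-2X/6-31G(d)//B3LYP-D3(BJ)/def2-SVP in the gas phase, in electronic energy, above the separated molecules and a 12.6 kcal/mol barrier at M06-2X/6-311+G(d,p)//B3LYP-D3(BJ)/def2-SVP in the gas phase, in electronic energy, above the separated molecules. The next two levels show a 12.3 kcal/mol barrier at ωB97X-D/def2-SVP//B3LYP-D3(BJ)/def2-SVP in the gas phase, in electronic energy, above the separated molecules and a 14.7 kcal/mol barrier at ωB97M-V/def2-TZVP//B3LYP-D3(BJ)/def2-SVP in the gas phase, in electronic energy, above the separated molecules. The remaining level shows a 12.7 kcal/mol barrier at PBE0-D3(BJ)/def2-TZVP//B3LYP-D3(BJ)/def2-SVP in the gas phase, in electronic energy, above the separated molecules.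

What energy separates the two sides of the step, level by level? The series opens with a -30.0 kcal/mol reaction energy at B3LYP-D3(BJ)/def2-SVP in the gas phase, in electronic energy, between the separate, relaxed molecules of the two sides. The two levels with the shared functional show a -35.8 kcal/mol reaction energy at M06-2X/6-31G(d)//B3LYP-D3(BJ)/def2-SVP in the gas phase, in electronic energy, between the separate, relaxed molecules of the two sides and a -33.0 kcal/mol reaction energy at M06-2X/6-311+G(d,p)//B3LYP-D3(BJ)/def2-SVP in the gas phase, in electronic energy, between the separate, relaxed molecules of the two sides. The next two levels show a -36.4 kcal/mol reaction energy at ωB97X-D/def2-SVP//B3LYP-D3(BJ)/def2-SVP in the gas phase, in electronic energy, between the separate, relaxed molecules of the two sides and a -32.4 kcal/mol reaction energy at ωB97M-V/def2-TZVP//B3LYP-D3(BJ)/def2-SVP in the gas phase, in electronic energy, between the separate, relaxed molecules of the two sides. The series closes with a -31.8 kcal/mol reaction energy at PBE0-D3(BJ)/def2-TZVP//B3LYP-D3(BJ)/def2-SVP in the gas phase, in electronic energy, between the separate, relaxed molecules of the two sides.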